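The groups at the reacting atoms can be read directly from `O=C(C(F)(F)F)/[CH:5]=[S+:8]/[O-:7].C[C:1](C)=[CH:4]CC#N>>C[C:1]1(C)[C@@H:5](C(=O)C(F)(F)F)[S:8][O:7][C@@H:4]1CC#N`. C5 carries a hydrogen and a carbonyl group bearing a trifluoromethyl group, and it is doubly bonded to S8, which holds a formal positive charge beside O7 with a formal negative one. In the alkene, C1 carries two methyl groups, while C4 carries one hydrogen and a cyanomethyl group. As drawn, from left to right, this step is a 1,3-dipolar cycloaddition of a sulfine (a thiocarbonyl oxide) to an alkene. This sulfine has two forms, and this step starts from the one with the larger group on carbon across from the oxygen; its barrier and reaction energy count from that form alone.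

The two bonds that form are C5-C1 and O7-C4. C5-S8 drops to a single bond, and C1-C4 drops to a single bond as well. The product is a five-membered ring of C1, C5, S8, O7 and C4. At the transition state the reacting atoms form a ring of five atoms, in the exo shape, with the carbonyl group on C5 s-trans to the C5-S8 bond. How high is the saddle point on the way to this ring? How far does that figure move when the method of the energy changes, and how far when a continuum medium replaces the gas phase?

Unless something else is named, barriers are counted from the separated molecules and given in electronic energy, in the gas phase, at ωB97M-V/def2-TZVP//B3LYP-D3(BJ)/def2-SVP. For this step, the calculation arrives at a barrier of 20.4 kcal/mol above the separated molecules, in electronic energy at ωB97M-V/def2-TZVP//B3LYP-D3(BJ)/def2-SVP in the gas phase.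

The next variation keeps the structures and changes the energy method. With the saddle point and the minima on both sides kept as optimised at B3LYP-D3(BJ)/def2-SVP, the barrier in electronic energy above the separated molecules in the gas phase comes to 5.6 kcal/mol at B3LYP-D3(BJ)/def2-SVP, 19.4 kcal/mol at M06-2X/def2-TZVP, 6.3 kcal/mol at PBE0-D3(BJ)/def2-SVP and 20.4 kcal/mol at ωB97M-V/def2-TZVP. Set against the geometry's own level, in electronic energy in the gas phase, the change from B3LYP-D3(BJ)/def2-SVP to M06-2X/def2-TZVP//B3LYP-D3(BJ)/def2-SVP raises the barrier, counted from the separated molecules, by 13.8 kcal/mol. Alongside this, in electronic energy in the gas phase, the change from B3LYP-D3(BJ)/def2-SVP to PBE0-D3(BJ)/def2-SVP//B3LYP-D3(BJ)/def2-SVP moves the barrier, counted from the separated molecules, by 0.7 kcal/mol: the two values count as about the same.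

What does a continuum medium do to the barrier? The calculation covers two solvents, each with two models. In the opening setting, at B3LYP-D3(BJ)/def2-SVP, in electronic energy, a conductor-like polarizable continuum model of acetonitrile in place of the gas phase raises the barrier, counted from the separated molecules, by 2.7 kcal/mol. With the second model, at B3LYP-D3(BJ)/def2-SVP, in electronic energy, the SMD (solvation model based on density) continuum model of acetonitrile in place of the gas phase raises the barrier, counted from the separated molecules, by 2.3 kcal/mol. For the other solvent, at B3LYP-D3(BJ)/def2-SVP, in electronic energy, a conductor-like polarizable continuum model of toluene in place of the gas phase raises the barrier, counted from the separated molecules, by 1.6 kcal/mol. Finally, at B3LYP-D3(BJ)/def2-SVP, in electronic energy, the SMD (solvation model based on density) continuum model of toluene in place of the gas phase raises the barrier, counted from the separated molecules, by 2.3 kcal/mol.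

Where does the step lead? The step ends with a reaction energy that comes to -26.9 kcal/mol between the minima at the two ends of the path, in electronic energy at ωB97M-V/def2-TZVP//B3LYP-D3(BJ)/def2-SVP in the gas phase. It also has a reaction energy that comes to -30.9 kcal/mol between the minima at the two ends of the path, in electronic energy at B3LYP-D3(BJ)/def2-SVP in the gas phase.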